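Bonds to make and break in `C1CC1[C:8]1=[CH:6][C@@H:3]([SiH3:7])[CH:5]=[CH:1]1>>C1CC1[C:8]1=[CH:1][C@H:5]([SiH3:7])[CH:3]=[CH:6]1`: Si7-C5 has to form and Si7-C3 has to break. As drawn, from left to right, this step is a [1,5]-sigmatropic shift of a silyl group around a cyclopentadiene ring.

Walk the left-hand molecule atom by atom. It has a ring of five carbons: C3, C5, C1, C8, C6, and back to C3. C3 is the saturated ring carbon, and it carries the silyl group through Si7 plus one hydrogen. C5-C1 and C8-C6 are the two drawn double bonds. C1-C8 and C3-C6 are drawn single. C5, C1 and C6 each carry one hydrogen. C8 carries no hydrogen; its substituent is a cyclopropyl group, attached through one carbon of that three-membered ring.

Now the right-hand molecule. The five-carbon ring is still there, with the saturated position moved to the neighbouring atom: C5 carries Si7 and one hydrogen, and C3 is an alkene carbon with one hydrogen. C3 and C5 are directly bonded to each other, and that ring bond is drawn single on both sides. Silicon passes from one end of it to the other.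

Bookkeeping for the rest of the ring, since the double bonds have to shift as well. C3-C6 rises to a double bond. C1-C8 rises to a double bond. C5-C1 drops to a single bond. C8-C6 drops to a single bond. The right-hand ring therefore has its double bonds at C3-C6 and C1-C8.

What sits at the reacting atoms? Si7 has three hydrogens and its one bond to the ring. C3 and C5 each hold one hydrogen on both sides of the arrow, and neither bears a carbon substituent. The only substituent on the ring is the cyclopropyl group on C8. C8 is bonded to C6 and C1, and those are the ring neighbours of C3 and C5 respectively. Counted along the ring, C8 lies two bonds from C3 and two bonds from C5. The cyclopropyl group stays on C8 in both structures, and none of its bonds is among those that change.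

Strip the labels off and the two structures have the same connectivity and differ in one thing, the handedness at the silyl-bearing ring carbon: as drawn, they are mirror images.

How far a bond has come means the share that it has made of its change in Wiberg bond order between the path's two ends; energies are electronic, at B3LYP-D3(BJ)/def2-SVP, in the gas phase, counted from the minimum at the reactant end of the path. The step has a barrier of 14.9 kcal/mol and a reaction energy of +0.6 kcal/mol. The saddle point in numbers: Si7-C5 2.15 Å (bond order 0.44) and Si7-C3 2.16 Å (bond order 0.43). On the mean the two forming and breaking bonds have come 51% of their way at the saddle point; the 152 steps of its class computed alike show a median of 51%, eight of ten between 49% and 54%: this step lies inside that span. Halved at the median of their reaction energies, +1.4 kcal/mol, these steps show a median of 50% at the saddle points of the half with the lower reaction energies and of 52% in the other half: in this class the bonds have come less far at the saddle points of the steps with the lower reaction energies; this step is of the half with the lower reaction energies. From class to class: of the 87 classes computed alike, the third whose median reaction energies are the most downhill (-107.9 kcal/mol to -31.5 kcal/mol) has its classes' saddle points at a median of 27%, the middle third 39%, the third at the uphill end (-9.5 kcal/mol to +39.7 kcal/mol) 51%; this step's class, at +1.4 kcal/mol, is of the last third; for related steps textbooks know this direction, the more downhill the earlier the saddle point, as the Hammond postulate.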